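A: The bonds to make and break in `C[N:9]1N[C:3](=O)[CH2:2][CH2:1]1>>[CH2:2]=[CH2:1].C[N:9]1N[C:3]1=O` are these: N9-C3 forms, C2-C3 breaks and C1-N9 breaks.

B: And C1-C2?

A: C1-C2 rises to a double bond, and those two carbons leave as `C=C`.

B: What becomes of the ring?

A: The reactant `C[N:9]1[CH2:1][CH2:2][C:3](=O)N1` has a five-membered ring. N9, which carries the methyl group, stays with C3 and the second nitrogen in the three-membered ring of `CN1NC1=O`.

B: And the transition state?

A: At the saddle point the reacting atoms N9, C3, C2 and C1 form a ring of four atoms. The saddle point and the minima on both sides were optimised at B3LYP-D3(BJ)/def2-SVP, in the gas phase. Every other level is a single point on those geometries.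

B: Then the questions are plain. How high is the barrier at the level of the optimisation? What do the other levels give for this saddle point? And how far apart do the numbers lie?

A: Barriers are counted from the minimum at the reactant end of the path; unless something else is named they are given in electronic energy, in the gas phase, at B3LYP-D3(BJ)/def2-SVP. For this step the calculation finds a barrier in electronic energy above the minimum at the reactant end of the path at B3LYP-D3(BJ)/def2-SVP in the gas phase that comes to 97.0 kcal/mol.

B: And at B3LYP/def2-SVP?

A: That single point yields a barrier in electronic energy above the minimum at the reactant end of the path at B3LYP/def2-SVP//B3LYP-D3(BJ)/def2-SVP in the gas phase that comes to 96.9 kcal/mol.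

B: At M06-2X/def2-TZVP?

A: The single point there returns a barrier in electronic energy above the minimum at the reactant end of the path at M06-2X/def2-TZVP//B3LYP-D3(BJ)/def2-SVP in the gas phase that comes to 99.5 kcal/mol.

B: Now the other end of the path. What is the reaction energy?

A: The optimised structures at both ends give a 56.4 kcal/mol reaction energy in electronic energy between the minima at the two ends of the path at B3LYP-D3(BJ)/def2-SVP in the gas phase. The first single point comes out with a 54.1 kcal/mol reaction energy in electronic energy between the minima at the two ends of the path at B3LYP/def2-SVP//B3LYP-D3(BJ)/def2-SVP in the gas phase. The second stands at a 54.2 kcal/mol reaction energy in electronic energy between the minima at the two ends of the path at M06-2X/def2-TZVP//B3LYP-D3(BJ)/def2-SVP in the gas phase.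

B: Back to the barrier, then, level by level. What is the shift at the first single point?

A: Set against B3LYP-D3(BJ)/def2-SVP, B3LYP/def2-SVP//B3LYP-D3(BJ)/def2-SVP moves the barrier, counted from the minimum at the reactant end of the path, by 0.1 kcal/mol, which counts as about the same, both in electronic energy in the gas phase.

B: And at the second?

A: Set against B3LYP-D3(BJ)/def2-SVP, M06-2X/def2-TZVP//B3LYP-D3(BJ)/def2-SVP raises the barrier, counted from the minimum at the reactant end of the path, by 2.5 kcal/mol, both in electronic energy in the gas phase.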